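Note to self on calibrating one blind forecast. What the forecaster could see: the reactant `COC[C@H:1]([O:7][CH:2]=[CH2:9])[CH:8]=[CH2:4]`, the product `COC/[CH:1]=[CH:8]/[CH2:4][CH2:9][CH:2]=[O:7]`, the bonds that change, the boat shape asked for, and the setting of the calculation. What it saw nothing of: any energy, any length, any bond order.

Reading the structures is free. O7 links C1 and C2. C2 carries a double bond to C9, and C1 carries the vinyl group C8, C4 as well as the methoxymethyl group. In the product C9-C4 is a new bond and O7-C1 is lost. C2-O7 rises to a double bond, which gives the aldehyde. C1-C8 rises to a double bond too. C9-C2 drops to a single bond, and C8-C4 drops to a single bond. The reacting atoms O7, C2, C9, C4, C8 and C1 close a ring of six atoms at the transition state, and the shape is a boat.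

Now the reasoning of the forecast, kept short. The forecaster reasoned that the methoxymethyl group on C1 would change the barrier only slightly by electronic means. It thought that a saturated carbon substituent should slightly stabilise partial positive character at C1 as the bond to oxygen loosens, and that the distant ether oxygen would pull only weakly. The forecaster assumed a reference barrier for the chair path of the unsubstituted parent. It reasoned that the boat should pay a penalty for eclipsed bonds on top of that reference, and it expected a small extra contribution from the substituent. For the geometry, the forecaster pictured a somewhat dissociative saddle point, and it expected the breaking bond to be stretched about as much as the forming bond would still be long. It reasoned that the two fragments would approach more directly in the boat, so the forming bond should be somewhat shorter than in a chair. The forecaster concluded that both bonds would be roughly midway in their change, so it guessed a central transition state.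

On to the geometry of the saddle point, starting with the new carbon-carbon bond. The optimised structure has C9-C4 at 2.45 Å at the transition state, to be set against C9-C4 at 1.55 Å at the product end of the path. The blind forecast of 2.20 Å for C9-C4 at the transition state came out 0.25 Å too short. The other bond of interest starts from O7-C1 at 1.43 Å at the reactant end of the path, and the saddle point shows O7-C1 at 2.02 Å at the transition state. For this carbon-oxygen distance, the forecast of 1.92 Å for O7-C1 came out 0.10 Å too short, which counts as a hit.

How far have the two bonds come? A word on definitions: by bond order is meant the Wiberg bond order in the IAO basis, by charge the IAO charge, at B3LYP-D3(BJ)/def2-SVP. The calculation finds C9-C4 with a bond order of 0.28 at the transition state and O7-C1 with a bond order of 0.35. As shares of the whole change, C9-C4 stands at 28% of its change in bond order, while O7-C1 stands at 63% of its change in bond order. At the transition state, C9-C4 is less advanced than O7-C1. The two bonds are thus less evenly advanced than the forecaster guessed when it put both roughly midway in their change. The four bonds that only change their order come out as C2-O7 with a bond order of 1.42 at the transition state, C1-C8 with a bond order of 1.38 and C9-C2 with a bond order of 1.52, with C8-C4 with a bond order of 1.56 as the remaining one. I also note a synchronicity of 0.62 at the transition state, and along the path the bonds change in one stage. The averaged figure: on average the two forming and breaking bonds stand at 45% of their change in bond order at the transition state. As to where the saddle point lies on the path, the blind forecast that the transition state would be central holds: the transition state is central.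

Charges, each beside its reactant value. O7 goes from a charge of -0.34 e on O7 at the reactant end of the path to a charge of -0.46 e on O7 at the transition state. C1 goes from a charge of 0.08 e on C1 at the reactant end of the path to a charge of 0.01 e on C1 at the transition state.

Energies come at the end of these notes. The convention: the level is ωB97M-V/def2-TZVP//B3LYP-D3(BJ)/def2-SVP in the gas phase and the energies are given in electronic energy, unless something else is named; a barrier is counted from the minimum at the reactant end of the path. The two ends of the path are separated by a -16.4 kcal/mol reaction energy in electronic energy between the minima at the two ends of the path at ωB97M-V/def2-TZVP//B3LYP-D3(BJ)/def2-SVP in the gas phase. A continuum solvent matters as follows: going from the gas phase to the SMD (solvation model based on density) continuum model of acetonitrile at B3LYP-D3(BJ)/def2-SVP, in electronic energy, lowers the barrier, counted from the reactant at its lowest located minimum, by 1.5 kcal/mol. The choice of functional is worth writing down for later, with a barrier of 29.8 kcal/mol in electronic energy above the minimum at the reactant end of the path at B3LYP-D3(BJ)/def2-SVP in the gas phase. Another functional gives a barrier of 38.2 kcal/mol in electronic energy above the minimum at the reactant end of the path at M06-2X/6-31G(d)//B3LYP-D3(BJ)/def2-SVP in the gas phase. The reference value for these notes is a barrier of 36.6 kcal/mol in electronic energy above the minimum at the reactant end of the path at ωB97M-V/def2-TZVP//B3LYP-D3(BJ)/def2-SVP in the gas phase. The blind forecast of 35.0 kcal/mol for the barrier in electronic energy above the minimum at the reactant end of the path at ωB97M-V/def2-TZVP//B3LYP-D3(BJ)/def2-SVP in the gas phase came out 1.6 kcal/mol too low, which counts as a hit.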